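What the forecaster had: the two structures, the bonds that change, the level, the medium and the question asked. What it lacked: any number from the calculation. The step as drawn is `C1CC1[N+:7](=[CH2:2])[O-:3].c1ccc(C[C:1]#[CH:5])nc1>>c1ccc(C[C:1]2=[CH:5][O:3][N:7](C3CC3)[CH2:2]2)nc1`. As drawn, from left to right, this step is a 1,3-dipolar cycloaddition of a nitrone to an alkyne. Partner A is `[CH2:2]=[N+:7]([O-:3])C1CC1`, which bears C2, O3 and N7, and partner B is `[CH:5]#[C:1]Cc1ccccn1`, which bears C1 and C5.

Reading the drawing comes next. C2 carries two hydrogens and is double-bonded to N7. N7 carries the cyclopropyl group and a formal positive charge, and O3 carries the formal negative charge. C1 is the inner alkyne carbon with the pyridylmethyl arm, and C5 is the terminal alkyne carbon. Two bonds form: C2-C1 and O3-C5. C2-N7 drops to a single bond. The product holds a ring of five atoms, with a double bond left between C1 and C5.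

Now the forecast. The forecaster reasoned that the saturated carbon cut the pyridine ring off from the triple bond, and it expected no strong lowering of the barrier from the arm. The forecaster thought that joining C2 to the substituted carbon C1 would make this addition somewhat harder than the easiest ones of its kind. The forecaster concluded with one figure for the barrier above the complex of the two partners. For the geometry, bonding at C1 was expected to lag, so C2-C1 should be the longer of the two forming bonds. The forecaster pictured the triple bond as only partly rehybridised at the saddle point and both forming bonds as still long. It concluded that the transition state would be central.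

Then the calculation. The setting, unless another is named: electronic energy, B3LYP-D3(BJ)/def2-TZVP//B3LYP-D3(BJ)/def2-SVP, the gas phase, with a barrier measured from the complex of the two partners. On the path itself, along the path the bonds change in one stage.

How high is the saddle point? Keeping the structures of the saddle point and of the minima on both sides as B3LYP-D3(BJ)/def2-SVP gave them, the barrier in electronic energy above the complex of the two partners in the gas phase is 16.7 kcal/mol at B3LYP-D3(BJ)/def2-SVP, 16.3 kcal/mol at B3LYP-D3(BJ)/6-31G(d), 21.1 kcal/mol at M06-2X/6-311+G(d,p), 22.0 kcal/mol at M06-2X/def2-TZVP and 19.5 kcal/mol at B3LYP-D3(BJ)/def2-TZVP. The blind forecast of 17.0 kcal/mol for the barrier in electronic energy above the complex of the two partners at B3LYP-D3(BJ)/def2-TZVP//B3LYP-D3(BJ)/def2-SVP in the gas phase lies 2.5 kcal/mol under the calculated value.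

Across the whole path the calculation arrives at a reaction energy of -33.7 kcal/mol in electronic energy between the minima at the two ends of the path at B3LYP-D3(BJ)/def2-TZVP//B3LYP-D3(BJ)/def2-SVP in the gas phase.

Where does the energy at the saddle point go? Reshaping the two partners costs energy: the electronic distortion energy of partner A at B3LYP-D3(BJ)/def2-SVP in the gas phase, 13.9 kcal/mol, and that of partner B, 13.0 kcal/mol, are about the same. Against that cost stands an electronic interaction energy of -18.5 kcal/mol between the two distorted partners at the transition state at B3LYP-D3(BJ)/def2-SVP in the gas phase.

Next, the frontier orbitals: the gap from the HOMO of partner B to the LUMO of partner A at B3LYP-D3(BJ)/def2-SVP, 6.3 eV, is larger than the gap from the HOMO of partner A to the LUMO of partner B at B3LYP-D3(BJ)/def2-SVP, 5.2 eV. The bond orders are of Wiberg's kind, in the IAO basis and the charges are IAO charges, at B3LYP-D3(BJ)/def2-SVP. Between the partners, partner A has given up 0.03 e of charge at the transition state, and partner B has taken up 0.03 e of charge at the transition state.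

Now the forming bonds, one at a time. The optimised saddle point has C2-C1 measuring 2.12 Å at the transition state. The forecast of 2.28 Å for C2-C1 is 0.16 Å longer than the calculated value. The second forming bond comes in with O3-C5 measuring 2.12 Å. The forecast of 2.18 Å for O3-C5 is 0.06 Å longer than the calculated value and counts as a hit.

Toward the product, the pair ends with C2-C1 measuring 1.51 Å at the product end of the path and O3-C5 measuring 1.36 Å.

Back at the saddle point, the electron count between the atoms gives C2-C1 with a bond order of 0.38 at the transition state and O3-C5 with a bond order of 0.33. The bonds already present in the partners show C2-N7 with a bond order of 1.37, C1-C5 with a bond order of 2.46 and N7-O3 with a bond order of 1.23.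

How far have the forming bonds come? C2-C1 stands at 37% of its change in bond order, and O3-C5 stands at 30% of its change in bond order. The forecast that bonding at C1 would lag does not hold: by this measure C2-C1 is ahead. On average the two forming bonds stand at 34% of their change in bond order. The blind forecast that the transition state would be central does not hold: the saddle point is early.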